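`C[C:4]1=[CH:6][CH:2]=[CH:5]C1.c1coc([CH:7]=[O:8])n1`

The question: what does exchanging the methyl group on C4 for a methoxy group do to the barrier and to the transition state of this ring closure?

The methyl member is drawn as `C[C:4]1=[CH:6][CH:2]=[CH:5]C1.c1coc([CH:7]=[O:8])n1>>C[C@:4]12C[C@H:5]([CH:2]=[CH:6]1)[O:8][C@H:7]2c1ncco1`. The methoxy member starts from the diene `CO[C:4]1=[CH:6][CH:2]=[CH:5]C1` in place of `C[C:4]1=[CH:6][CH:2]=[CH:5]C1`, and its partner is again the aldehyde `[O:8]=[CH:7]c1ncco1`. The varied group sits directly on C4, a reacting atom that gains a bond, as C4-C7 forms. C5, at the other end of the diene, carries hydrogen and gains the second new bond, C5-O8. C7 and O8 are the carbon and oxygen of the aldehyde group, and C7 also bears the oxazole ring. The two new bonds close a six-membered ring through C4, C6, C2, C5, O8 and C7. In the same step C4-C6, C2-C5 and C7-O8 each drop to a single bond, and C6-C2 rises to a double bond.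

Three questions are open. What happens to the barrier when the group on C4 is exchanged? Does the exchange touch only C4-C7, or C5-O8 as well? Where does each step end?

For the energies, unless something else is named, an energy here is an electronic energy at ωB97M-V/def2-TZVP on geometries from B3LYP-D3(BJ)/def2-SVP in the gas phase and a barrier is counted from the separated molecules. Going from the methyl member to the methoxy member raises the barrier in electronic energy above the separated molecules at ωB97M-V/def2-TZVP//B3LYP-D3(BJ)/def2-SVP in the gas phase by 1.7 kcal/mol, from 17.6 kcal/mol to 19.3 kcal/mol.

Now to the two transition states, and for the progress of each bond, the bond orders are of Wiberg's kind, in the IAO basis, at B3LYP-D3(BJ)/def2-SVP. The transition state is central in both members. The bond at the substituted carbon comes up next: how far has C4-C7 come? The two members are about the same in the mean share of their change in bond order that the two forming bonds have made and the share of its change in bond order that C4-C7 has made, all at the transition state. Then C5-O8, at the other end of the diene: how far has it come? The share of its change in bond order that C5-O8 has made at the transition state of the methoxy member, 54%, is larger than that at the transition state of the methyl member, 48%. And how do the two forming bonds stand in the methyl member? At the transition state of the methyl member, C4-C7 and C5-O8 are about equally far along. How evenly do the bonds change in each member? The synchronicity at the transition state of the methyl member, 0.98, is larger than that at the transition state of the methoxy member, 0.91.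

The remaining question is where each step ends. The reaction energy in electronic energy between the separate, relaxed molecules of the two sides at ωB97M-V/def2-TZVP//B3LYP-D3(BJ)/def2-SVP in the gas phase for the methoxy member, -9.4 kcal/mol, is higher than that for the methyl member, -13.6 kcal/mol.

And with the energies of the geometry calculation itself? The barrier in electronic energy above the separated molecules at B3LYP-D3(BJ)/def2-SVP in the gas phase for the methoxy member, 15.3 kcal/mol, is higher than that for the methyl member, 14.2 kcal/mol.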